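The bonds to be made and the bonds that change their order are named by the atom labels of the reaction `O=c1o[cH:6][cH:1][cH:9][cH:7]1.COC(=O)[C:2]#[C:3]C(F)(F)F>>COC(=O)[C:2]1=[C:3](C(F)(F)F)[C@H:7]2C(=O)O[C@@H:6]1[CH:1]=[CH:9]2`. As drawn, from left to right, this step is a Diels-Alder reaction of a 2-pyrone with an alkyne. Two bonds form, C7-C3 and C6-C2, and no bond breaks. The pyrone is a six-membered ring of five carbons and one oxygen. The ring oxygen is joined to C6 and to the carbonyl carbon, and the carbonyl carbon is joined to C7. Between these ends runs the chain C6, C1, C9, C7, in which each carbon bears one hydrogen. Written with localised bonds, the ring has double bonds at C1-C6 and C7-C9 and a single bond at C9-C1. The alkyne has its triple bond at C3-C2. C2 bears a methyl ester group, C3 bears a trifluoromethyl group, and neither carbon bears hydrogen. The pairing of the atoms is read from the labels: C7, next to the ring carbonyl carbon, bonds to C3, the carbon with the trifluoromethyl group; C6, next to the ring oxygen, bonds to C2, the carbon with the methyl ester group. C1-C6 drops to a single bond, and C7-C9 drops to a single bond. C9-C1 rises to a double bond, and C3-C2 drops to a double bond. The product holds a new six-membered carbon ring, C7, C3, C2, C6, C1, C9, and the cyclic ester spans C6 and C7 as a bridge of two atoms. C6 now bears its hydrogen, the ring oxygen, C1 and C2; C7 bears its hydrogen, the carbonyl carbon, C9 and C3. Both are stereocentres as drawn. In this class two molecules meet at the saddle point; level, geometries and harmonic frequencies: B3LYP-D3(BJ)/def2-SVP; ideal gases, 298.15 K, 1 atm each; barriers count from the separated molecules. The Gibbs free energy of activation is the electronic barrier plus the changes in zero-point energy and thermal enthalpy, plus the entropy term, which is minus the temperature times the change in entropy. The barrier goes from 11.8 kcal/mol in electronic energy to 27.0 kcal/mol in free energy: by +15.2 kcal/mol. By itself the entropy term is +14.9 kcal/mol: two molecules that moved freely are one unit at the saddle point, and that motion is now vibration. 157 reactions of the class are counted: their median correction is +13.5 kcal/mol, and four of five run from +12.4 kcal/mol to +14.8 kcal/mol; here it lies over that range. A margin of 1.3 kcal/mol around the electronic barrier plus 13.5 kcal/mol took in at least four in five of these reactions: keep it for a further reaction. Here: 25.3 kcal/mol by the sum, 27.0 kcal/mol by the calculation: 1.7 kcal/mol apart, outside the margin.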